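`C[Si-:4](C)[S@H+:1]CCc1ccc(Cl)cc1>>C[SiH:4](C)[S:1]CCc1ccc(Cl)cc1`

`C[Si-:4](C)[S@@H+:1]CCc1cc(F)cc(F)c1>>C[SiH:4](C)[S:1]CCc1cc(F)cc(F)c1`

The pair shown is made of two reactions of a single class: each time, from left to right as drawn, a shift of a hydrogen from sulfur to silicon in the Lewis adduct of a silylene with a single thiol molecule, the second half of the insertion into the S-H bond, computed in the gas phase.

The single change between the two reactions lies on the benzene ring: the 4-chlorophenyl member carries one chlorine atom para to the two-carbon chain, and the 3,5-difluorophenyl member carries two fluorine atoms, both meta to that chain. The left-hand side of each reaction is one molecule with two formal charges. Si4 bears two methyl groups and the negative charge; S1, bonded to Si4, bears the positive charge, H1 and the two-carbon chain that ends in the ring. The right-hand side is again one molecule, now free of formal charges, with the former H1 on Si4. In both reactions the new bond Si4-H1 forms and S1-H1 breaks. The changed group stands at the same place on both sides of each reaction: on ring carbons, away from Si4, S1 and H1, with two methylene groups and the ring between the halogen atoms and S1.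

One definition serves both members: right-hand side less left-hand side, taken between the reactant and the product, each at its lowest located minimum; the level B3LYP-D3(BJ)/def2-SVP and the gas phase are common to the four reaction energies; structures are not part of the comparison: reactants and products are those of B3LYP-D3(BJ)/def2-SVP, and so are the harmonic frequencies; which member has the lower, that is the more negative, reaction energy is said only for differences above 1.0 kcal/mol; the conditions behind a free energy are an ideal gas at 1 atm for each molecule, and 298.15 K.

The 4-chlorophenyl member's reaction energy in electronic energy amounts to -53.7 kcal/mol, the 3,5-difluorophenyl member's to -54.7 kcal/mol: a difference of 1.0 kcal/mol, too close to call.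

The reaction energies in free energy are -50.8 kcal/mol (the 4-chlorophenyl member) and -52.0 kcal/mol (the 3,5-difluorophenyl member); the difference comes to 1.2 kcal/mol, and the lower value belongs to the 3,5-difluorophenyl member.

Run the 3,5-difluorophenyl member's reaction forwards and the 4-chlorophenyl member's backwards, on paper: the energy of that exchange is the 3,5-difluorophenyl member's reaction energy less the 4-chlorophenyl member's.

From electronic energy to free energy, +2.9 kcal/mol is the shift of the 4-chlorophenyl member's reaction energy and +2.7 kcal/mol that of the 3,5-difluorophenyl member's; the difference was -1.0 kcal/mol and becomes -1.2 kcal/mol: a change of 0.2 kcal/mol.

In this class, where 123 pairs of 117 reactions are counted, by size, reaction energies shift by 1.2 kcal/mol in the median and differences change by 0.6 kcal/mol; eight in ten differences change by no more than 1.3 kcal/mol; for the 60 pairs that can be ranked in electronic energy, the ranking in free energy is the same in 30, reversed in none and too close to call in 30; this pair was itself counted for the class.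

For one more pair from the class, the difference in electronic energy serves as the estimate in free energy, to within 1.3 kcal/mol eight times out of ten; of the 60 ranked pairs the ranking survives in 30; one reaction energy alone shifts by 1.2 kcal/mol in the median, at least double the 0.6 kcal/mol of a difference; the counts compare one setting with the other and give no verdict on the harmonic treatment.

This pair's own difference changes by 0.2 kcal/mol between the two settings, within the rule's 1.3 kcal/mol; the call is too close in electronic energy; in free energy the lower reaction energy belongs to the 3,5-difluorophenyl member.

How often such an estimate holds was counted on some computed cases of the class; for further cases it may hold less often.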